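`C[C:7]1=[CH:4]C[CH:3]=[CH:9]1.COC(=O)[CH:5]=[CH2:6]`

Two new bonds have to be made: C4-C5 forms and C3-C6 forms. These link the ring carbons C4 and C3 of the diene `C[C:7]1=[CH:4]C[CH:3]=[CH:9]1` to the two alkene carbons of `COC(=O)[CH:5]=[CH2:6]`. No bond is broken outright.

What happens to the double bonds as drawn? In the diene, C4-C7 drops to a single bond and C9-C3 drops to a single bond, while C7-C9 between them rises to a double bond. In the acrylate, C5-C6 drops to a single bond. C7 bears the methyl group, C5 bears the ester group, and C6 is the methylene end. The product is the bicyclic ester `COC(=O)[C@@H]1C[C@H]2C=C(C)[C@@H]1C2`.

What shape does the saddle point have? The reacting atoms C3, C9, C7, C4, C5 and C6 form a ring of six atoms there, with the diene s-cis, held so by its own ring, and the approach is exo. The saddle point and the minima on both sides were optimised at B3LYP-D3(BJ)/def2-SVP in the gas phase; every other level named below is a single point on those geometries.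

How high is the barrier, and how does the number differ from level to level? A convention comes before any number: energies are given in electronic energy at B3LYP-D3(BJ)/def2-SVP in the gas phase, unless something else is named, and a barrier is counted from the separated molecules. For the geometry's own level the calculation finds a barrier in electronic energy above the separated molecules at B3LYP-D3(BJ)/def2-SVP in the gas phase that comes to 7.1 kcal/mol. The two sides are separated by a reaction energy in electronic energy between the separate, relaxed molecules of the two sides at B3LYP-D3(BJ)/def2-SVP in the gas phase that comes to -29.4 kcal/mol.

What does the second level in the list give? The single points yield a barrier in electronic energy above the separated molecules at M06-2X/6-31G(d)//B3LYP-D3(BJ)/def2-SVP in the gas phase that comes to 9.1 kcal/mol. As for the shift, going from B3LYP-D3(BJ)/def2-SVP to M06-2X/6-31G(d)//B3LYP-D3(BJ)/def2-SVP, in electronic energy in the gas phase, raises the barrier, counted from the separated molecules, by 2.0 kcal/mol. The step as a whole comes with a reaction energy in electronic energy between the separate, relaxed molecules of the two sides at M06-2X/6-31G(d)//B3LYP-D3(BJ)/def2-SVP in the gas phase that comes to -35.2 kcal/mol.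

The remaining two levels share one name for the functional and differ in basis set. What does the first basis set give? Here the saddle point stands at a barrier in electronic energy above the separated molecules at ωB97X-D/6-311+G(d,p)//B3LYP-D3(BJ)/def2-SVP in the gas phase that comes to 13.4 kcal/mol. Against the geometry's own level, going from B3LYP-D3(BJ)/def2-SVP to ωB97X-D/6-311+G(d,p)//B3LYP-D3(BJ)/def2-SVP, in electronic energy in the gas phase, raises the barrier, counted from the separated molecules, by 6.4 kcal/mol. Between reactants and product the computed value is a reaction energy in electronic energy between the separate, relaxed molecules of the two sides at ωB97X-D/6-311+G(d,p)//B3LYP-D3(BJ)/def2-SVP in the gas phase that comes to -31.5 kcal/mol.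

And the other basis set? The energy of the step is a reaction energy in electronic energy between the separate, relaxed molecules of the two sides at ωB97X-D/def2-TZVP//B3LYP-D3(BJ)/def2-SVP in the gas phase that comes to -29.8 kcal/mol. The saddle point has a barrier in electronic energy above the separated molecules at ωB97X-D/def2-TZVP//B3LYP-D3(BJ)/def2-SVP in the gas phase that comes to 14.9 kcal/mol. For the shift, going from B3LYP-D3(BJ)/def2-SVP to ωB97X-D/def2-TZVP//B3LYP-D3(BJ)/def2-SVP, in electronic energy in the gas phase, raises the barrier, counted from the separated molecules, by 7.9 kcal/mol.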